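`C[C:4]([CH:9]=[CH2:7])=[CH2:3].C[C:2](c1ccccc1)=[S:8]`

The ring in which the bonds change has six atoms, C3, C4, C9, C7, S8 and C2, and the step as drawn is `C[C:4]([CH:9]=[CH2:7])=[CH2:3].C[C:2](c1ccccc1)=[S:8]>>C[C:4]1=[CH:9][CH2:7][S:8][C@@:2](C)(c2ccccc2)[CH2:3]1`. As drawn, from left to right, this step is a hetero-Diels-Alder reaction of a diene with a thiocarbonyl compound. Reading the drawing: C3-C2 is a new bond, C7-S8 is a new bond, C2-S8 drops to a single bond, C3-C4 and C9-C7 each drop to a single bond, and C4-C9 rises to a double bond. One methyl group stays on C4, while the phenyl ring and the other methyl group stay on C2. The transition state has the exo shape, with phenyl as the reference group. Open questions for these notes: how high is the barrier, in which kind of energy, and counted from where? There is one saddle point, and each number below belongs to it.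

Convention first: what follows is electronic energy at ωB97M-V/def2-TZVP on geometries from B3LYP-D3(BJ)/def2-SVP in the gas phase, with each barrier counted from the separated molecules, wherever nothing else is named. The saddle point has a barrier that comes to 13.7 kcal/mol in electronic energy above the separated molecules at ωB97M-V/def2-TZVP//B3LYP-D3(BJ)/def2-SVP in the gas phase.

Now through the kinds of energy, one at a time. Zero-point energy is the vibrational energy that a molecule keeps even in its lowest vibrational level. Including it, the step has a barrier that comes to 14.8 kcal/mol in electronic energy with zero-point energy above the separated molecules at ωB97M-V/def2-TZVP//B3LYP-D3(BJ)/def2-SVP in the gas phase. Seen as a shift, going from electronic energy to electronic energy with zero-point energy at B3LYP-D3(BJ)/def2-SVP in the gas phase raises the barrier, counted from the separated molecules, by 1.1 kcal/mol. Enthalpy is next, and the step has a barrier that comes to 14.3 kcal/mol in enthalpy above the separated molecules at ωB97M-V/def2-TZVP//B3LYP-D3(BJ)/def2-SVP in the gas phase. As a shift, going from electronic energy to enthalpy at B3LYP-D3(BJ)/def2-SVP in the gas phase moves the barrier, counted from the separated molecules, by 0.6 kcal/mol: the two values count as about the same. For free energy, I note a barrier that comes to 27.7 kcal/mol in free energy (harmonic, 1 atm) above the separated molecules at ωB97M-V/def2-TZVP//B3LYP-D3(BJ)/def2-SVP in the gas phase. In shift form, going from electronic energy to free energy (harmonic, 1 atm) at B3LYP-D3(BJ)/def2-SVP in the gas phase raises the barrier, counted from the separated molecules, by 14.0 kcal/mol. Next comes the treatment of low modes, where the step has a barrier that comes to 28.5 kcal/mol in free energy (low modes after Grimme, 1 atm) above the separated molecules at ωB97M-V/def2-TZVP//B3LYP-D3(BJ)/def2-SVP in the gas phase. Changing the standard state brings a barrier that comes to 25.8 kcal/mol in free energy (harmonic, 1 M) above the separated molecules at ωB97M-V/def2-TZVP//B3LYP-D3(BJ)/def2-SVP in the gas phase. The same change on the other treatment of low modes brings a barrier that comes to 26.6 kcal/mol in free energy (low modes after Grimme, 1 M) above the separated molecules at ωB97M-V/def2-TZVP//B3LYP-D3(BJ)/def2-SVP in the gas phase.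

Now the zero. Two partners can be counted from the separated molecules or from the complex that they form. From the complex, the saddle point has a barrier that comes to 17.0 kcal/mol in electronic energy above the complex of the two partners at ωB97M-V/def2-TZVP//B3LYP-D3(BJ)/def2-SVP in the gas phase. For enthalpy, the step has a barrier that comes to 16.5 kcal/mol in enthalpy above the complex of the two partners at ωB97M-V/def2-TZVP//B3LYP-D3(BJ)/def2-SVP in the gas phase. Free energy from the complex gives a barrier that comes to 19.6 kcal/mol in free energy (harmonic, 1 atm) above the complex of the two partners at ωB97M-V/def2-TZVP//B3LYP-D3(BJ)/def2-SVP in the gas phase. With the other standard state, the entry is a barrier that comes to 19.6 kcal/mol in free energy (harmonic, 1 M) above the complex of the two partners at ωB97M-V/def2-TZVP//B3LYP-D3(BJ)/def2-SVP in the gas phase. How far apart do the two zeros lie? Counted from the complex of the two partners the barrier in electronic energy at B3LYP-D3(BJ)/def2-SVP in the gas phase is 4.9 kcal/mol higher than counted from the separated molecules. One caution: in a basis of this size each partner borrows the other's basis functions once the two are close, which lowers the complex and the transition state by a few kcal/mol against the separated molecules (basis-set superposition).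

Where does the step lead? The path has a reaction energy of -26.0 kcal/mol in electronic energy between the minima at the two ends of the path at B3LYP-D3(BJ)/def2-SVP in the gas phase. The step has a reaction energy of -31.0 kcal/mol in electronic energy between the minima at the two ends of the path at ωB97M-V/def2-TZVP//B3LYP-D3(BJ)/def2-SVP in the gas phase.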